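`CS[C:6](=[S:3])[O:8][C@H:2](C(F)(F)F)[CH2:1]C#N`

Read as drawn, the carbon C2 carries a trifluoromethyl group, one hydrogen and the oxygen O8, and its neighbour C1 carries a cyano group and two hydrogens, one of them H1: `CS[C:6](=[S:3])[O:8][C@H:2](C(F)(F)F)[CH2:1]C#N>>CS[C:6]([SH:3])=[O:8].N#C/[CH:1]=[CH:2]/C(F)(F)F`. As drawn, from left to right, this step is a Chugaev elimination.

The reactant `CS[C:6](=[S:3])[O:8][C@@H:2]([CH2:1]C#N)C(F)(F)F` links C2 through O8 to C6, which also holds the thiocarbonyl sulfur S3 and a methylsulfanyl group. C2 is a stereocentre as drawn. Two molecules stand on the product side. One is `CS[C:6](=[O:8])[SH:3]`, in which C6 bears the methylsulfanyl group, carries O8 as a carbonyl oxygen and binds S3, now a thiol sulfur holding the former H1. The other is the alkene `N#C/[CH:1]=[CH:2]/C(F)(F)F`, with the cyano group on C1 and the trifluoromethyl group on C2 standing trans across the double bond. New on the product side is H1-S3: H1 passes from C1 to S3, and H1-C1 breaks. C2-O8 breaks too, and this bond is the link between the two product molecules. C1-C2 rises to a double bond, O8-C6 rises to a double bond, and C6-S3 drops to a single bond.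

The comparison is of electronic energies in the gas phase; both levels are run on one set of geometries, from B3LYP-D3(BJ)/def2-SVP; each reaction energy is taken between the separate, relaxed molecules of the two sides. This step's reaction energy reads 6.7 kcal/mol at B3LYP/def2-SVP and 13.9 kcal/mol at B3LYP-D3(BJ)/def2-SVP: a shift of +7.2 kcal/mol. Over 224 counted steps of this class, the median shift is +7.8 kcal/mol, with eight of ten between +5.5 kcal/mol and +10.0 kcal/mol; this step is among those counted and lies inside that span. Given a further step of the class, its reaction energy at B3LYP/def2-SVP plus 7.8 kcal/mol stands for the one at B3LYP-D3(BJ)/def2-SVP, usually to within 2.3 kcal/mol, as far as that span reaches from the median; it is the shift's spread that the margin measures: how near either level comes to the true value is another matter. This step by the rule: 6.7 kcal/mol plus 7.8 kcal/mol comes to 14.5 kcal/mol; the value computed at B3LYP-D3(BJ)/def2-SVP is 13.9 kcal/mol, a gap of 0.6 kcal/mol, inside the margin; without the median shift the two values lie 7.2 kcal/mol apart.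

How often such an estimate holds was counted on some computed cases of the class; for further cases it may hold less often.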